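Exchange the group on an aldehyde carbon that is about to gain a bond, and what becomes of the barrier? Start from the drawing: `CO[c:5]1o[cH:4][cH:6][cH:1]1.C1COC([CH:8]=[O:9])O1>>CO[C@:5]12O[C@H:4]([CH:6]=[CH:1]1)[C@@H:8](C1OCCO1)[O:9]2`. The diene `CO[c:5]1[cH:1][cH:6][cH:4]o1` is a five-membered ring with one oxygen, and that oxygen is flanked by C4 and C5. C5 carries the methoxy group. The aldehyde `[O:9]=[CH:8]C1OCCO1` brings C8 and O9. Two bonds form, C4-C8 and C5-O9, and the reacting atoms make a ring of six atoms at the transition state, exo in both members. In the product, C6-C1 has risen to a double bond, while C4-C6, C1-C5 and C8-O9 have dropped to single bonds.

The second member keeps the same diene and uses the aldehyde `[O:9]=[CH:8]C(F)F`. One group differs: 1,3-dioxolan-2-yl in one member, difluoromethyl in the other. It sits directly on C8, an atom that gains a bond, and C8 is also joined to O9, the other atom that gains one.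

What has to be known? How high is each barrier? How far has each new bond come at each saddle point? Where does each reaction end?

No energy means anything until its terms are fixed: unless something else is named, barriers are counted from the separated molecules and given in electronic energy, in the gas phase, at ωB97M-V/def2-TZVP//B3LYP-D3(BJ)/def2-SVP. For this pair, going from the difluoromethyl member to the 1,3-dioxolan-2-yl member raises the barrier in electronic energy above the separated molecules at ωB97M-V/def2-TZVP//B3LYP-D3(BJ)/def2-SVP in the gas phase by 3.1 kcal/mol, from 7.9 kcal/mol to 11.0 kcal/mol.

A barrier alone says nothing about the structure at the top, and the saddle points have to be inspected as well. Progress needs its own yardstick: the bond orders are of Wiberg's kind, in the IAO basis, at B3LYP-D3(BJ)/def2-SVP. The group stands on C8. The bond to ask about next is therefore C4-C8, and then the way the two new bonds share the work. In the calculation, the two members are about the same in the C4-C8 distance, the mean share of their change in bond order that the two forming bonds have made and the synchronicity, all at the transition state.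

That leaves the distance across to the oxygen. What does C5-O9 measure in each structure? C5-O9 at the transition state of the difluoromethyl member, 2.22 Å, is longer than that bond at the transition state of the 1,3-dioxolan-2-yl member, 2.17 Å.

A sceptic also wants each member read on its own terms: of its two new bonds, which has come further? At the transition state of the 1,3-dioxolan-2-yl member, C5-O9 is less advanced than C4-C8. For the other member, C4-C8 is further along than C5-O9 at the transition state of the difluoromethyl member. And where on the path do these structures stand? Here, the transition state is central in both members.

Then the far end of the path has to be checked. Where does each reaction finish, once the product has relaxed? The computed answer: the reaction energy in electronic energy between the separate, relaxed molecules of the two sides at ωB97M-V/def2-TZVP//B3LYP-D3(BJ)/def2-SVP in the gas phase for the difluoromethyl member, -13.1 kcal/mol, is lower than that for the 1,3-dioxolan-2-yl member, -10.4 kcal/mol.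

One more question remains: what do the two barriers look like at the level of the geometries? The barrier in electronic energy above the separated molecules at B3LYP-D3(BJ)/def2-SVP in the gas phase for the difluoromethyl member, 4.8 kcal/mol, is lower than that for the 1,3-dioxolan-2-yl member, 7.9 kcal/mol.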